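Exam question: for the step `CC(=O)Oc1ccc([C:6]#[N+:7][S-:3])cc1.C[CH:9]=[CH2:1]>>CC(=O)Oc1ccc([C:6]2=[N:7][S:3][C@@H:9](C)[CH2:1]2)cc1`, how high is the barrier, and how far does that number differ between three levels of theory?

Two new bonds have to be made: C6-C1 and S3-C9. Every pair of atoms joined in the reactants stays joined in the product, so no link between atoms has to be cut outright. C1-C9, the double bond of `[CH2:1]=[CH:9]C`, drops to a single bond. C6-N7, drawn as a triple bond in `CC(=O)Oc1ccc([C:6]#[N+:7][S-:3])cc1`, is drawn as a double bond in `CC(=O)Oc1ccc([C:6]2=[N:7][S:3][C@@H:9](C)[CH2:1]2)cc1`. C6 carries the benzene ring, and the acetate group sits opposite it on that ring. N7 bears the formal positive charge and links C6 to the terminal sulfur S3, which bears the formal negative charge. On the alkene, C9 carries the methyl group and C1 is the methylene end. C6 bonds to the methylene end and S3 bonds to the methyl-bearing carbon, which closes a five-membered ring of C6, N7, S3, C9 and C1. As drawn, from left to right, this step is a 1,3-dipolar cycloaddition of a nitrile sulfide to an alkene.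

The saddle point and the minima on both sides were optimised at B3LYP-D3(BJ)/def2-SVP, and PBE0-D3(BJ)/def2-TZVP and ωB97M-V/def2-TZVP are single points on those geometries. Two questions are open. What does replacing the geometry's own level with each of the others do to the barrier? And what barrier stands at each level? Energies are given in electronic energy at B3LYP-D3(BJ)/def2-SVP in the gas phase, unless something else is named, and a barrier is counted from the separated molecules.

Begin with the shifts. In electronic energy in the gas phase, the change from B3LYP-D3(BJ)/def2-SVP to PBE0-D3(BJ)/def2-TZVP//B3LYP-D3(BJ)/def2-SVP raises the barrier, counted from the separated molecules, by 1.3 kcal/mol. Turning to the second single-point level, in electronic energy in the gas phase, the change from B3LYP-D3(BJ)/def2-SVP to ωB97M-V/def2-TZVP//B3LYP-D3(BJ)/def2-SVP raises the barrier, counted from the separated molecules, by 4.6 kcal/mol.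

Now the barriers themselves, in the same order of levels, opening with the geometry's own. The calculation arrives at a barrier in electronic energy above the separated molecules at B3LYP-D3(BJ)/def2-SVP in the gas phase that comes to 5.0 kcal/mol. The first single point gives a barrier in electronic energy above the separated molecules at PBE0-D3(BJ)/def2-TZVP//B3LYP-D3(BJ)/def2-SVP in the gas phase that comes to 6.2 kcal/mol. The second single point gives a barrier in electronic energy above the separated molecules at ωB97M-V/def2-TZVP//B3LYP-D3(BJ)/def2-SVP in the gas phase that comes to 9.6 kcal/mol.

One quantity remains for the whole step: how far apart do the two sides of the reaction lie? The geometry's own level assigns the step a reaction energy of -45.2 kcal/mol in electronic energy between the separate, relaxed molecules of the two sides at B3LYP-D3(BJ)/def2-SVP in the gas phase. The first single point assigns it a reaction energy of -52.9 kcal/mol in electronic energy between the separate, relaxed molecules of the two sides at PBE0-D3(BJ)/def2-TZVP//B3LYP-D3(BJ)/def2-SVP in the gas phase. The second single point assigns it a reaction energy of -52.7 kcal/mol in electronic energy between the separate, relaxed molecules of the two sides at ωB97M-V/def2-TZVP//B3LYP-D3(BJ)/def2-SVP in the gas phase.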